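What actually changes, atom by atom, when this bicyclic molecule gives up carbon dioxide?

Start with the groups at the reacting atoms in `C[C:6]1=[C:2](Br)[C@H:10]2[O:11][C:7](=O)[C@:3]1(F)[CH:5]=[CH:1]2>>O=[C:7]=[O:11].C[c:6]1[c:3](F)[cH:5][cH:1][cH:10][c:2]1Br`: C3 carries fluorine and is bonded to the carbonyl carbon C7, while C10 carries hydrogen and is bonded to the ring oxygen O11. The step drawn here, read from left to right, is a retro-Diels-Alder loss of carbon dioxide from the bicyclic adduct of a 2-pyrone and an alkyne.

In the reactant, C3 and C10 are the two bridgehead carbons, joined by three bridges of two atoms each. Two of these bridges are carbon-carbon double bonds, C5-C1 and C6-C2. The third is the ester link of C7 and O11, and C7 also bears a doubly bonded oxygen. C6, bonded to C3, carries a methyl group, and C2, bonded to C10, carries bromine.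

Two molecules stand on the product side. One is carbon dioxide, built from C7, O11 and the carbonyl oxygen, and in it O11-C7 rises to a double bond. The other is a benzene ring of the six carbons C1, C10, C2, C6, C3 and C5, with methyl, fluorine and bromine on three adjacent carbons and C6 in the middle. C3-C7 and C10-O11 are gone, and no bond joins two atoms that were apart in the reactant.

Reaction energies are differences between the separate, relaxed molecules of the two sides; the comparison is of electronic energies in the gas phase; both levels are run on one set of geometries, from B3LYP-D3(BJ)/def2-SVP. For this step the calculation gives a reaction energy of -50.0 kcal/mol at B3LYP-D3(BJ)/def2-SVP and of -55.2 kcal/mol at B3LYP-D3(BJ)/def2-TZVP: a shift of -5.2 kcal/mol. In this class, with 367 steps counted, shifts run from -6.1 kcal/mol to -4.8 kcal/mol in eight cases of ten, with a median of -5.2 kcal/mol; this step is among those counted and lies inside that span. On a further step of the class, take 5.2 kcal/mol off its reaction energy at B3LYP-D3(BJ)/def2-SVP to estimate the one at B3LYP-D3(BJ)/def2-TZVP, usually to within 0.9 kcal/mol, as far as that span reaches from the median; what the margin covers is the shift's spread among the counted steps, not the error of either level. Worked on this step, -50.0 kcal/mol less 5.2 kcal/mol makes -55.2 kcal/mol: the value at B3LYP-D3(BJ)/def2-TZVP, to the tenth.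

How often such an estimate holds was counted on some computed cases of the class; for further cases it may hold less often.

This step's reaction energy is better taken from ωB97M-V/def2-TZVP, which on the same geometries gives -46.3 kcal/mol.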